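`C[C:3](=O)[C:4](C)(O)[CH:7]=[C:1]=N`

Look for the bonds C3-C1 and C3-C4 in this reaction, one to be made and one to be broken: `C[C:3](=O)[C:4](C)(O)[CH:7]=[C:1]=N>>[H]/N=[C:1]([C:3](C)=O)\[CH:7]=[C:4](/C)O`. The bonds that change in this step: a carbon-carbon bond forms, a carbon-carbon bond breaks, a carbon-carbon single bond becomes a double bond and a carbon-carbon double bond becomes a single bond; the members of its class, steps that start from one molecule, drawn from two public data sets and recomputed here, share this pattern. In the steps of one class the same bonds change and the same ones share an atom; the members have at most 10 non-hydrogen atoms.

What do you have at the start? You have one open-chain molecule. C3 is a ketone carbon: it carries a methyl group and a doubly bonded oxygen, and it is joined to C4. C4 carries a methyl group and a hydroxyl group, and it is joined to C7. C7 bears one hydrogen and stands in a double bond to C1, and C1 has a second double bond, to a nitrogen bearing one hydrogen: you are looking at a ketenimine. Which carbon holds the acetyl group? In the reactant, C4 holds it. C3-C4 breaks, and the new bond C3-C1 puts the acetyl group on C1. C4-C7 rises to a double bond, and C1-C7 drops to a single bond. What is new in the product? C4 is now an enol carbon, with its hydroxyl group on the new double bond, and C1 is an imine carbon bearing the acetyl group. At the saddle point, the reacting atoms C3, C4, C7 and C1 form a ring of four atoms.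

One level throughout, B3LYP-D3(BJ)/def2-SVP, gas phase, geometries and harmonic frequencies included; in this class one molecule passes through the saddle point; each barrier is taken from the minimum at the reactant end of the path. Zero-point energy is what a molecule's vibrations keep at absolute zero; a barrier takes in its change from starting point to saddle point. This step's barrier goes from 65.7 kcal/mol in electronic energy to 64.8 kcal/mol with zero-point energy: by -0.9 kcal/mol. -2.6 kcal/mol is the median correction over 812 of the class's steps, and -3.5 kcal/mol to -1.4 kcal/mol holds four in five of them; the step told here lies over that range. A margin of 1.2 kcal/mol around the electronic barrier less 2.6 kcal/mol took in at least four in five of these steps: keep it for a further step. 65.7 kcal/mol less 2.6 kcal/mol leaves 63.1 kcal/mol; computed: 64.8 kcal/mol; the gap, 1.7 kcal/mol, lies outside the margin.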